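First sight of the structures: `O=Cc1ccc([C:6]#[N+:1][S-:3])cc1.CO[CH:2]=[CH2:8]>>CO[C@H:2]1[C:6](c2ccc(C=O)cc2)=[N:1][S:3][CH2:8]1`. The forecaster thought first of the para formyl group on the aryl ring. As drawn, from left to right, this step is a 1,3-dipolar cycloaddition of a nitrile sulfide to an alkene. Partner A is `O=Cc1ccc([C:6]#[N+:1][S-:3])cc1`, which bears N1, S3 and C6, and partner B is `[CH2:8]=[CH:2]OC`, which bears C2 and C8. What can be read straight off the drawing? In partner A, C6 is triple-bonded to N1, and N1 carries S3. N1 bears a positive formal charge and S3 a negative one. In partner B, C2 and C8 share a double bond, and C2 carries the methoxy group. C6-C2 forms and S3-C8 forms. The drawn product carries a five-membered ring.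

What might the height of the barrier be? The forecaster reasoned that the formyl group should draw electron density away from partner A. It reasoned that the methoxy oxygen should push density through partner B. That pairing should favour a low electronic barrier. The forecaster argued that an entropic penalty should come on top of it because two molecules combine into one.

What of the distances at the saddle point? The forecaster reasoned that C6-C2 should be the stronger bond and should stand at the shorter separation. It reasoned that S3-C8 should stand at the larger separation because sulfur is soft and diffuse. And where on the path should the saddle point lie? The forecaster judged that a strongly exergonic ring closure should bring an early transition state.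

Each of these claims needs its own number, and each energy needs its terms. Barriers are counted from the separated molecules; unless something else is named they are given in free energy (harmonic, 1 M), in the gas phase, at ωB97M-V/def2-TZVP//B3LYP-D3(BJ)/def2-SVP. Across the whole step the calculation finds a -33.8 kcal/mol reaction energy in free energy (harmonic, 1 M) between the separate, relaxed molecules of the two sides at ωB97M-V/def2-TZVP//B3LYP-D3(BJ)/def2-SVP in the gas phase. Does anything stand between the two ends? The path runs in one stage. How high is the climb? The calculation gives a barrier of 24.0 kcal/mol in free energy (harmonic, 1 M) above the separated molecules at ωB97M-V/def2-TZVP//B3LYP-D3(BJ)/def2-SVP in the gas phase. The blind forecast of 23.0 kcal/mol for the barrier in free energy (harmonic, 1 M) above the separated molecules at ωB97M-V/def2-TZVP//B3LYP-D3(BJ)/def2-SVP in the gas phase was 1.0 kcal/mol too low, which counts as a hit.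

Now the geometry of the saddle point, one bond at a time. The optimised structure has C6-C2 measuring 2.20 Å at the transition state. The forecast of 2.30 Å for C6-C2 was 0.10 Å too long, which counts as a hit. For scale, the finished ring has C6-C2 measuring 1.54 Å at the product end of the path. The sulfur side needs the same pair of values. Here the optimised structure has S3-C8 measuring 2.66 Å at the transition state. The forecast of 2.50 Å for S3-C8 was 0.16 Å too short. The finished ring in turn has S3-C8 measuring 1.84 Å at the product end of the path.

Distances alone leave open how much bonding exists at that point, so the electrons must be asked as well. For that, charges are IAO charges and bond orders are Wiberg bond orders in the IAO basis, at B3LYP-D3(BJ)/def2-SVP. The bond order of C6-C2 at the transition state, 0.32, and that of S3-C8, 0.30, are about the same. The pair comes with a synchronicity of 0.95 at the transition state. The bonds already present in the reactants show a bond order of 2.06 for C6-N1 at the transition state and a bond order of 1.55 for C2-C8. Has charge passed between the partners? Partner A has taken up 0.03 e of charge at the transition state, and partner B has given up 0.03 e of charge at the transition state. The sulfur atom itself shows S3 with a charge of -0.08 e at the reactant end of the path and S3 with a charge of 0.07 e at the transition state.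

One question remains: how far along the path does this point stand? C6-C2 has covered 33% of the way to its product bond order, and S3-C8 has covered 30% of the way to its product bond order. On average the two forming bonds stand at 32% of their change in bond order. The blind forecast that the transition state would be early holds: this is an early transition state.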